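What exactly sits on the reacting atoms? Take the methyl member, `C[C@:7]12[CH:9]=[CH:1][C@H:6]([CH2:5][CH2:8]1)[C:3](C(F)(F)F)=[C:11]2[N+](=O)[O-]`: C7 carries the methyl group, its neighbour C11 carries the nitro group, and C3 carries the trifluoromethyl group. The cyano member, `N#C[C@:7]12[CH:9]=[CH:1][C@H:6]([CH2:5][CH2:8]1)[C:3](C(F)(F)F)=[C:11]2[N+](=O)[O-]`, has a cyano group on C7 and is otherwise the same molecule. The step as drawn is `C[C@:7]12[CH:9]=[CH:1][C@H:6]([CH2:5][CH2:8]1)[C:3](C(F)(F)F)=[C:11]2[N+](=O)[O-]>>C[c:7]1[cH:9][cH:1][cH:6][c:3](C(F)(F)F)[c:11]1[N+](=O)[O-].[CH2:5]=[CH2:8]`. C7-C8 and C6-C5 break, ethylene leaves, and what remains is a benzene ring. C7 is an end of a breaking bond, so the change sits directly on a reacting atom.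

What should that group do to the barrier? The forecaster reasoned that a group on C7 able to delocalize developing electron density would stabilize the transition state. The cyano group should do this well, and the methyl group would offer a much weaker effect. In the reactant the cyano group should gain nothing at its saturated bridgehead. The forecaster judged the counter-arguments to be smaller effects. The forecaster concluded that the cyano member would have the lower barrier. The forecaster also guessed a size for that gap.

Here the level is ωB97M-V/def2-TZVP//B3LYP-D3(BJ)/def2-SVP in the gas phase, energies are told in electronic energy and a barrier is measured from the reactant at its lowest located minimum, save where something else is named. On the ordering of the two members, the blind forecast that the cyano member would have the lower barrier holds: the barrier in electronic energy above the reactant at its lowest located minimum at ωB97M-V/def2-TZVP//B3LYP-D3(BJ)/def2-SVP in the gas phase for the cyano member, 34.3 kcal/mol, is lower than that for the methyl member, 35.8 kcal/mol. The blind forecast of 2.0 kcal/mol for the gap by which the cyano member would lie below the other, both barriers taken in electronic energy above the reactant at its lowest located minimum at ωB97M-V/def2-TZVP//B3LYP-D3(BJ)/def2-SVP in the gas phase, came out 0.5 kcal/mol too large, which counts as a hit. Stated plainly, from one member to the other, the barrier in electronic energy above the reactant at its lowest located minimum at ωB97M-V/def2-TZVP//B3LYP-D3(BJ)/def2-SVP in the gas phase of the cyano member lies 1.5 kcal/mol below that of the methyl member.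

That leaves the question of what the saddle points themselves look like. By bond order is meant the Wiberg bond order in the IAO basis, by charge the IAO charge, at B3LYP-D3(BJ)/def2-SVP. The bond to ask about next is the one that ends on the changed carbon. C7-C8 at the transition state of the methyl member, 2.11 Å, is shorter than that bond at the transition state of the cyano member, 2.15 Å.

And how does C6-C5 stand beside it within each member? C7-C8 at the transition state of the methyl member, 2.11 Å, and C6-C5, 2.08 Å, are about the same; at the transition state of the methyl member, C7-C8 and C6-C5 are about equally far along. Now the other member. C7-C8 at the transition state of the cyano member, 2.15 Å, is longer than C6-C5, 2.05 Å.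

Where on the path do these saddle points stand? The transition state is central in both members.

What charge sits on the atoms of the bond next to the change? Start at the carbon that carries the group. The charge on C7 at the transition state of the methyl member, 0.04 e, is more positive than that at the transition state of the cyano member, -0.02 e. And at the other end of that bond? The charge on C8 at the transition state of the methyl member, -0.27 e, is more negative than that at the transition state of the cyano member, -0.24 e. The ends of the second breaking bond remain to be checked. The two members are about the same in the charge on C6 and the charge on C5, all at the transition state.

Where does the step end, once ethylene has gone? The reaction energy in electronic energy between the separate, relaxed molecules of the two sides at ωB97M-V/def2-TZVP//B3LYP-D3(BJ)/def2-SVP in the gas phase for the methyl member, 4.6 kcal/mol, and that for the cyano member, 5.0 kcal/mol, are about the same.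

One check remains: what do the barriers look like from the method that supplied the structures? The barrier in electronic energy above the reactant at its lowest located minimum at B3LYP-D3(BJ)/def2-SVP in the gas phase for the cyano member, 26.3 kcal/mol, is lower than that for the methyl member, 28.6 kcal/mol.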